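The step `C[C@:7](C#N)([C:2]#[CH:4])[OH:3]>>C[C:7](C#N)=[C:2]=[CH:4][OH:3]` starts at C7, a saturated carbon that carries four different groups: a methyl group, a cyano group, the hydroxyl oxygen O3 and the alkyne carbon C2. A class here gathers steps in which the same bonds change; in this step a carbon-oxygen bond forms, a carbon-oxygen bond breaks, a carbon-carbon single bond becomes a double bond and a carbon-carbon triple bond becomes a double bond; its fellow members are steps that start from one molecule, from two public data sets, recomputed here. The sorting looks at the changing bonds and at which of them share an atom, at nothing beyond in the molecule; the members hold up to 8 non-hydrogen atoms. The reactant is a tertiary propargylic alcohol with a terminal alkyne. C2 is the inner carbon of the carbon-carbon triple bond and bears no hydrogen, while C4 is its outer end and bears one hydrogen. The cyano carbon is bonded directly to C7, so the molecule holds a second triple bond, to nitrogen, apart from C2-C4. C7 stands between O3 and C2, and C2 stands between C7 and C4, which places a chain of two carbons between O3 and C4 in the reactant. The C7-O3 bond breaks and the O3-C4 bond forms. C2-C4 drops to a double bond, and C7-C2 rises to a double bond. At the saddle point, C7, C2, C4 and O3 form a ring of four atoms. The product is an allene with two double bonds at its central carbon C2. C4 now bears the hydroxyl group and one hydrogen, and C7 bears no oxygen. On geometries from B3LYP-D3(BJ)/def2-SVP throughout: electronic energies in the gas phase, with barriers from the minimum at the reactant end of the path. At B3LYP/def2-SVP this step's barrier is 64.9 kcal/mol, at B3LYP-D3(BJ)/def2-SVP 64.3 kcal/mol: a move by -0.6 kcal/mol. Eight of ten of the 34 steps of its class computed alike show a move between -1.4 kcal/mol and -0.5 kcal/mol, with a median of -0.8 kcal/mol: this step lies inside that span. Take the barrier at B3LYP/def2-SVP of a next step computed alike and add the median of its class; the barrier at B3LYP-D3(BJ)/def2-SVP should lie within 0.6 kcal/mol of that: eight of ten or more of the counted steps lay inside. If nothing is added, this step's barrier at B3LYP/def2-SVP is 0.6 kcal/mol off the one at B3LYP-D3(BJ)/def2-SVP; adding the median gives 64.1 kcal/mol and leaves 0.2 kcal/mol: within the allowance. This step is itself among the 34 steps counted.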